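Start with the groups that sit on the reacting atoms, and keep the drawing in front of you: `CC(=O)[C:4]#[N+:1][S-:3].FC(F)(F)Oc1ccc([C:5]#[N:8])cc1>>CC(=O)[c:4]1[n:1][s:3][c:5](-c2ccc(OC(F)(F)F)cc2)[n:8]1`. The step drawn here, read from left to right, is a 1,3-dipolar cycloaddition of a nitrile sulfide to a nitrile. What sits on C4? An acetyl group, joined to C4 through its carbonyl carbon, and beyond that carbon a methyl group. C4 carries nothing else apart from its triple bond to N1. N1 bears the formal positive charge and is bonded to S3, which bears the formal negative charge and has no other neighbour. The nitrile sulfide thus offers a chain of three atoms, C4, N1 and S3, with an acetyl group at one end and a sulfur with no substituent at the other. And the partner? In `[N:8]#[C:5]c1ccc(OC(F)(F)F)cc1` the carbon C5 is triple-bonded to N8, and N8 is a terminal atom with no substituent. C5 bears a benzene ring, and para to C5 on that ring stands a trifluoromethoxy group, an oxygen linking the ring to a trifluoromethyl group. Which bonds change? Two bonds form: C4-N8 joins the carbon of the nitrile sulfide to the nitrogen of the nitrile, and S3-C5 joins the sulfur to the nitrile carbon. C4-N1 is a triple bond as drawn on the left and a ring bond on the right, and N8-C5 likewise. Every atom on the left appears on the right. What is new in `CC(=O)[c:4]1[n:1][s:3][c:5](-c2ccc(OC(F)(F)F)cc2)[n:8]1`? A five-membered ring of two carbons, two nitrogens and one sulfur, with the acetyl group on C4 and the substituted benzene ring on C5. The formal charges are gone. On geometries from B3LYP-D3(BJ)/def2-SVP throughout: electronic energies in the gas phase, with barriers from the separated molecules. 2.6 kcal/mol at B3LYP-D3(BJ)/def2-SVP, 6.6 kcal/mol at ωB97M-V/def2-TZVP: this step's barrier moves by +4.0 kcal/mol between the two. For that change the class's median is +3.6 kcal/mol over 30 steps computed alike; eight of ten lie between +2.7 kcal/mol and +4.2 kcal/mol; this step lies inside that span. In eight of ten or more of these steps the class's median, added to the barrier at B3LYP-D3(BJ)/def2-SVP, gave the barrier at ωB97M-V/def2-TZVP to within 0.9 kcal/mol: on a next step of the class computed alike allow for that much. On this step itself 2.6 kcal/mol with the median added gives 6.2 kcal/mol, 0.4 kcal/mol from the 6.6 kcal/mol at ωB97M-V/def2-TZVP: within that allowance; with nothing added the two barriers lie 4.0 kcal/mol apart; this step is one of the 30 steps counted.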